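`COC(=O)[C:5]1=[C:9](c2ccccc2F)[N:4](C)[C:2](=[O:10])[C:1]1=[O:8]>>COC(=O)[C:5](/[C:9](c1ccccc1F)=[N:4]/C)=[C:1]=[O:8].[C-:2]#[O+:10]`

`COC(=O)[C:5]1=[C:9](C(C)C)[N:4](C)[C:2](=[O:10])[C:1]1=[O:8]>>COC(=O)[C:5](/[C:9](C(C)C)=[N:4]/C)=[C:1]=[O:8].[C-:2]#[O+:10]`

As drawn, from left to right, either reaction is a loss of carbon monoxide from a pyrrole-2,3-dione to an imidoylketene.

In the 2-fluorophenyl member and the isopropyl member alike, the reactant holds a five-membered ring of four carbon atoms and one nitrogen atom. Around that ring stand N4, which carries a methyl group; C2, an amide carbonyl carbon bearing O10; C1, a ketone carbon bearing O8; C5, which carries a methyl ester group; and C9, double-bonded to C5 and single-bonded to N4. Both reactions break the same two bonds, N4-C2 and C2-C1, and the ring opens. C5-C9 drops to a single bond, N4-C9 rises to a double bond, C1-C5 rises to a double bond and C2-O10 rises to a triple bond. The one group that is changed sits on C9: in the 2-fluorophenyl member it is a phenyl ring with fluorine on the ring carbon neighbouring the point of attachment, and in the isopropyl member it is an isopropyl group attached through its central carbon. C9 is the end of neither broken bond. It is bonded to N4, an end of N4-C2, and both of its ring bonds change their drawn order. Each reaction gives two products: carbon monoxide, made up of C2 and O10, and an open-chain imidoylketene, in which C1 is the central ketene carbon between C5 and O8 and the methyl group stays on N4.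

The level B3LYP-D3(BJ)/def2-SVP and the gas phase hold for every barrier here; both kinds of energy are asked on one set of geometries, optimised at B3LYP-D3(BJ)/def2-SVP, with the harmonic frequencies from there; a gap is called only where it is larger than 1.0 kcal/mol; the two barriers have one kind of zero: the reactant at its lowest located minimum; 298.15 K and 1 atm, ideal gas, are the conditions of the free energies. The 2-fluorophenyl member's barrier stands at 45.4 kcal/mol and the isopropyl member's at 49.7 kcal/mol in electronic energy; between the two lies a gap of 4.3 kcal/mol, the 2-fluorophenyl member being the lower. The 2-fluorophenyl member comes to a barrier of 41.1 kcal/mol in free energy, the isopropyl member to one of 45.5 kcal/mol; the gap is 4.4 kcal/mol, and the lower barrier is the 2-fluorophenyl member's. The barriers move by -4.3 kcal/mol for the 2-fluorophenyl member and by -4.2 kcal/mol for the isopropyl member between electronic energy and free energy: the gap (the isopropyl member's barrier less the 2-fluorophenyl member's) goes from +4.3 kcal/mol to +4.4 kcal/mol and so moves by 0.1 kcal/mol. For the 202 pairs counted in this class, which 139 reactions make up, the median size of a barrier's move is 4.6 kcal/mol, that of a gap's move 0.3 kcal/mol; 0.8 kcal/mol or less holds for eight of ten gaps; of the 139 pairs whose gap is called in electronic energy, the order is kept in free energy by 133, turned round by none and too close to call for 6; the count holds this pair too. For a further pair of this class, the estimate of the gap in free energy is the gap in electronic energy, to within 0.8 kcal/mol in eight cases of ten; against a gap's 0.3 kcal/mol, a barrier's own median move is 4.6 kcal/mol: twice as much or more; these numbers leave aside how near the harmonic treatment comes to the truth. This pair's gap moves by 0.1 kcal/mol, within the 0.8 kcal/mol that eight of ten keep; the 2-fluorophenyl member has the lower barrier in electronic energy and in free energy alike: the order holds.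

How often such an estimate holds was counted on some computed cases of the class; for further cases it may hold less often.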